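The forecaster could see the drawn structures and the bonds that change, but it saw no number of the calculation. The step as drawn is `c1cc(-[c:12]2[cH:3][cH:7][c:5]([O:11][CH2:1][CH:2]=[CH2:4])[cH:6][cH:10]2)co1>>c1cc([C:12]2=[CH:3][C@@H:7]([CH2:4][CH:2]=[CH2:1])[C:5](=[O:11])[CH:6]=[CH:10]2)co1`. The step drawn here, read from left to right, is a Claisen-type [3,3]-sigmatropic rearrangement of an allyl vinyl or allyl aryl ether, sulfide or amine.

What do the structures demand? The reactant has an aromatic six-membered ring made of C12, C3, C7, C5, C6 and C10. C5 carries the oxygen O11, and O11 carries the three-carbon chain C1, C2, C4, with a double bond between C2 and C4. C12, across the ring from C5, carries a five-membered ring that contains oxygen. C7 is a ring neighbour of C5. In the product C7 bears a hydrogen and the chain, now joined through C4, and C5 is a carbonyl carbon. So C7-C4 forms and O11-C1 breaks. C5-O11 rises to a double bond, C1-C2 rises to a double bond, and C2-C4 drops to a single bond. Within the ring, C7-C5 and C7-C3 drop to single bonds, while C3-C12 and C10-C6 rise to double bonds.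

How high should the barrier be? The forecaster reasoned that the new bond must be made at an aromatic carbon. It concluded that the ring would pay this cost at the transition state, and that the cost would push the barrier above that of an aliphatic allyl vinyl ether. Against that, the allylic carbon-oxygen bond should stretch with relative ease. The forming carbonyl at C5 should also help by taking up negative charge on oxygen. The group on C12 was thought to lower the barrier only marginally, being remote from C7. The forecaster guessed a single value for the barrier from these points.

And the look of the saddle point? The forecaster expected O11-C1 to be clearly stretched at the transition state. It assumed that C7-C4 would still be long there. It judged that the transition state would stand near the middle of the path.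

What do the two bonds measure? The product carries C7-C4 measuring 1.57 Å at the product end of the path. The calculation then has C7-C4 measuring 2.21 Å at the transition state. The forecast of 2.25 Å for C7-C4 proved 0.04 Å too long, which counts as a hit. On the breaking side, the reactant carries O11-C1 measuring 1.42 Å at the reactant end of the path, and next comes O11-C1 measuring 2.15 Å at the transition state. The forecast of 1.95 Å for O11-C1 proved 0.20 Å too short.

How far have the bonds come at that point? The charges are IAO charges and the bond orders are of Wiberg's kind, in the IAO basis, at B3LYP-D3(BJ)/def2-SVP. The two reacting bonds stand at C7-C4 with a bond order of 0.36 at the transition state and O11-C1 with a bond order of 0.28. C7-C4 has covered 38% of the way to its product bond order, and O11-C1 has covered 71% of the way to its product bond order. The two forming and breaking bonds have made 55% of their change in bond order on average. The blind forecast that the transition state would be central holds: the saddle point is central. The path runs in one stage. As for the sequence, along the path O11-C1 changes before C7-C4.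

What of the bonds around these two? The oxygen and the chain show C5-O11 with a bond order of 1.46 at the transition state, C1-C2 with a bond order of 1.52 and C2-C4 with a bond order of 1.42. Inside the ring the computed structure has C7-C5 with a bond order of 1.16, C7-C3 with a bond order of 1.28 and C3-C12 with a bond order of 1.51. The motion across the saddle point comes with a single imaginary frequency of 366i cm-1. Of the stretching of the two forming and breaking bonds in the imaginary mode, C7-C4 makes up 51%.

What does the step cost? Unless something else is named, an energy here is an electronic energy at ωB97M-V/def2-TZVP on geometries from B3LYP-D3(BJ)/def2-SVP in the gas phase and a barrier is counted from the minimum at the reactant end of the path. Between the two ends the step comes with a 10.8 kcal/mol reaction energy at ωB97M-V/def2-TZVP//B3LYP-D3(BJ)/def2-SVP in the gas phase, in electronic energy, between the minima at the two ends of the path. The climb comes out as a 40.0 kcal/mol barrier at ωB97M-V/def2-TZVP//B3LYP-D3(BJ)/def2-SVP in the gas phase, in electronic energy, above the minimum at the reactant end of the path. The blind forecast of 32.0 kcal/mol for the barrier in electronic energy above the minimum at the reactant end of the path at ωB97M-V/def2-TZVP//B3LYP-D3(BJ)/def2-SVP in the gas phase proved 8.0 kcal/mol too low.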